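From `N#CC[C:2](CC#N)=[S+:5][O-:7].CC[C:8]#[C:3]C>>CC[C:8]1=[C:3](C)[C:2](CC#N)(CC#N)[S:5][O:7]1`, the bonds to make are C2-C3 and O7-C8, while C2-S5 drops to a single bond and C3-C8 drops to a double bond. As drawn, from left to right, this step is a 1,3-dipolar cycloaddition of a sulfine (a thiocarbonyl oxide) to an alkyne.

The sulfine is `N#CC[C:2](CC#N)=[S+:5][O-:7]`. Its C2 carries two identical cyanomethyl groups, each a methylene with a cyano group at its end, and it has no hydrogen of its own. C2 is doubly bonded to S5, S5 carries a formal plus charge, and O7, singly bonded to S5, carries a formal minus charge. The three atoms C2, S5 and O7 make a chain, and the two ends of that chain, C2 and O7, are the atoms that pick up new partners. The alkyne is `C[C:3]#[C:8]CC`, an internal one with no hydrogen on either triple-bonded carbon: C3 carries a methyl group and C8 carries an ethyl group. The two alkyne carbons differ, and the drawing pairs them off in one particular way: the methyl-bearing C3 goes to C2 and the ethyl-bearing C8 goes to O7. S5-O7 is drawn as a single bond on both sides of the arrow. At the saddle point the reacting atoms form a ring of five atoms.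

The product `CC[C:8]1=[C:3](C)[C:2](CC#N)(CC#N)[S:5][O:7]1` has a new five-membered ring made of C2, C3, C8, O7 and S5, and it carries no formal charges. C2 now bears four single bonds: to C3, to S5 and to its two cyanomethyl groups. The ring holds a carbon-carbon double bond with the methyl group on C3 and the ethyl group on C8, and O7 links C8 to S5.

Both barriers are electronic energies in the gas phase, counted from the separated molecules, on geometries from B3LYP-D3(BJ)/def2-SVP. This step's barrier reads 11.2 kcal/mol at B3LYP-D3(BJ)/def2-SVP and 18.8 kcal/mol at B3LYP-D3(BJ)/def2-TZVP, a move by +7.6 kcal/mol. That move has a median of +8.2 kcal/mol in its class (511 steps computed alike) and runs from +6.9 kcal/mol to +9.8 kcal/mol in eight of ten: this step lies inside that span. What to allow for on a next step of this class computed alike: 1.6 kcal/mol around the barrier at B3LYP-D3(BJ)/def2-SVP with the class's median added, as in eight of ten or more of these steps. On this step itself 11.2 kcal/mol with the median added gives 19.4 kcal/mol, 0.6 kcal/mol from the 18.8 kcal/mol at B3LYP-D3(BJ)/def2-TZVP: within that allowance.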